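A dimethylamino group sits on one reacting carbon and a trifluoromethyl group on the other: `C[N:1](C)[C:8][CH2:5]C(F)(F)F>>C[N:1](C)/[CH:8]=[CH:5]\C(F)(F)F`. The step drawn here, read from left to right, is a 1,2-shift of hydrogen in a singlet carbene.

Which atom is the carbene centre? It is C8. As drawn, C8 has two neighbours, N1 and C5, and bears no hydrogen. N1 belongs to the dimethylamino group: beside C8 it carries two methyl groups, and it has no hydrogen of its own. Neither species carries a formal charge as drawn.

What stands on the neighbouring carbon? C5 is a methylene carbon. It bears two hydrogens, of which H5 is the one that moves, and it is also bonded to C8 and to the carbon of the trifluoromethyl group, with its three fluorine atoms.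

Which bonds change as drawn? H5 passes from C5 to the adjacent C8. The H5-C5 bond breaks, the H5-C8 bond forms, and C5-C8 rises to a double bond, all in the same step.

Which groups stand outside these changes? The two methyl groups on N1 and the three fluorine atoms take part in none of them, and neither side of the reaction contains a ring.

What is new in `C[N:1](C)/[CH:8]=[CH:5]\C(F)(F)F`? It has a carbon-carbon double bond between C5 and C8. C8 now bears the former H5 and N1, and C5 bears its remaining hydrogen and the trifluoromethyl group.

On geometries from B3LYP-D3(BJ)/def2-SVP throughout: electronic energies in the gas phase, with barriers from the reactant at its lowest located minimum. The barrier of this step: 31.8 kcal/mol at B3LYP-D3(BJ)/def2-SVP; 34.4 kcal/mol at B3LYP-D3(BJ)/def2-TZVP; the move, +2.6 kcal/mol. Eight of ten of the 117 steps of its class computed alike show a move between +0.3 kcal/mol and +1.8 kcal/mol, with a median of +1.0 kcal/mol: this step lies over the upper end of that span. For a next step of this class computed alike: add the class's median to the barrier at B3LYP-D3(BJ)/def2-SVP and allow for 0.8 kcal/mol: in eight of ten or more of these steps the sum lay that near the barrier at B3LYP-D3(BJ)/def2-TZVP. This step's own sum, 32.8 kcal/mol, misses its barrier at B3LYP-D3(BJ)/def2-TZVP by 1.6 kcal/mol: more than the allowance; with nothing added the two barriers lie 2.6 kcal/mol apart; this step is one of the 117 steps counted.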